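The bonds at stake in this step run between the labelled carbons of `C=[C:9]=[CH:5]C/[C:1](N)=[CH:7]/O>>C=[C:9]1[CH:5]2C[C:1]2(N)[CH:7]1O`. Sorted by what happens to the bonds, this step stands with steps that start from one molecule, from a public data set, recomputed alike, in which likewise two carbon-carbon bonds form and two carbon-carbon double bonds become single bonds. Membership goes by the changing bonds and by which of them share an atom, not by what else the molecule bears; the largest member has 9 non-hydrogen atoms. The reactant is an open chain of six carbons. At one end stands an allene: a terminal methylene group is double-bonded to C9, and C9 is double-bonded to C5. C5 bears one hydrogen and is linked through a methylene group to C1. C1 carries an amino group and is double-bonded to C7, which carries a hydroxyl group and one hydrogen. That end of the chain is both an enol and an enamine. Two bonds form between these units: C1-C5 joins the carbons on either side of the methylene link, closing a ring of three with it, and C7-C9 joins the hydroxyl-bearing carbon to the middle carbon of the allene. C1-C7 drops to a single bond, and C5-C9 drops to a single bond. The product holds a ring of four carbons, C1, C5, C9 and C7, fused along the new C1-C5 bond to that ring of three. C1 now bears the amino group at one fusion carbon, C5 its hydrogen at the other, C7 the hydroxyl group and its hydrogen, and C9 an exocyclic double bond to the methylene group. Barriers from the minimum at the reactant end of the path, in electronic energy, in the gas phase, on geometries optimised at B3LYP-D3(BJ)/def2-SVP. This step's barrier is 31.9 kcal/mol at M06-2X/def2-TZVP and 31.1 kcal/mol at ωB97M-V/def2-TZVP: it moves by -0.8 kcal/mol. Of its class 53 steps are computed alike: for them that move has a median of -0.8 kcal/mol, and eight of ten lie between -2.1 kcal/mol and +1.3 kcal/mol: this step lies inside that span. Here the allowance outweighs the class's median move, -0.8 kcal/mol; for a next step computed alike expect the barrier at ωB97M-V/def2-TZVP within 2.1 kcal/mol of its barrier at M06-2X/def2-TZVP plus the class's median: eight of ten or more of the counted steps lay inside. This step's own barriers, 31.9 kcal/mol at M06-2X/def2-TZVP and 31.1 kcal/mol at ωB97M-V/def2-TZVP, differ by 0.8 kcal/mol; the class's median added gives a sum of 31.1 kcal/mol, 0.0 kcal/mol away: within the allowance. This step is itself among the 53 steps counted.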